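Notes on this step, for later. Bonds to track in `CCC[CH2:5][C@@H:7](C)[N+:8](C)(C)[O-:2]>>CCC/[CH:5]=[CH:7]/C.C[N:8](C)[OH:2]`: H5-O2 forms, H5-C5 breaks, C7-N8 breaks. C5-C7 rises to a double bond. C7 carries a methyl group and the positively charged N8; C5 carries a propyl chain and H5. N8 also holds two methyl groups and O2, which bears the negative formal charge. One molecule goes in and two come out: the alkene `C/[CH:7]=[CH:5]/CCC`, drawn trans, and `C[N:8](C)[OH:2]`, where the former H5 now sits on O2 and O2 is still attached to N8. Both products are neutral as drawn, and the stereocentre at C7 is gone on the right.

The step drawn here, read from left to right, is a Cope elimination.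

The saddle point and the minima on both sides were optimised at B3LYP-D3(BJ)/def2-SVP, and every other level in these notes is a single point on those geometries. How high is the barrier at each level? What does going to each other level do to it? And what is the energy of the step from end to end? What follows is electronic energy at B3LYP-D3(BJ)/def2-SVP in the gas phase, with each barrier counted from the reactant at its lowest located minimum, wherever nothing else is named.

Shifts come ahead of the barriers. Order for these notes: one functional after another, one basis set after another. To begin, set against B3LYP-D3(BJ)/def2-SVP, B3LYP/6-31G(d)//B3LYP-D3(BJ)/def2-SVP raises the barrier, counted from the reactant at its lowest located minimum, by 1.4 kcal/mol; both barriers are in electronic energy in the gas phase. Next, set against B3LYP-D3(BJ)/def2-SVP, B3LYP-D3(BJ)/6-31G(d)//B3LYP-D3(BJ)/def2-SVP raises the barrier, counted from the reactant at its lowest located minimum, by 3.6 kcal/mol; both barriers are in electronic energy in the gas phase. For the third of these, set against B3LYP-D3(BJ)/def2-SVP, B3LYP-D3(BJ)/def2-TZVP//B3LYP-D3(BJ)/def2-SVP raises the barrier, counted from the reactant at its lowest located minimum, by 2.0 kcal/mol; both barriers are in electronic energy in the gas phase. Turning to the other functional, set against B3LYP-D3(BJ)/def2-SVP, M06-2X/6-31G(d)//B3LYP-D3(BJ)/def2-SVP raises the barrier, counted from the reactant at its lowest located minimum, by 10.3 kcal/mol; both barriers are in electronic energy in the gas phase. Last of the five, set against B3LYP-D3(BJ)/def2-SVP, M06-2X/def2-TZVP//B3LYP-D3(BJ)/def2-SVP raises the barrier, counted from the reactant at its lowest located minimum, by 9.9 kcal/mol; both barriers are in electronic energy in the gas phase.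

Now the barriers themselves, in that same order, with the geometry's own level at the head. With the saddle point and the minima on both sides kept as optimised at B3LYP-D3(BJ)/def2-SVP, the barrier in electronic energy above the reactant at its lowest located minimum in the gas phase comes to 19.1 kcal/mol at B3LYP-D3(BJ)/def2-SVP, 20.5 kcal/mol at B3LYP/6-31G(d), 22.7 kcal/mol at B3LYP-D3(BJ)/6-31G(d), 21.1 kcal/mol at B3LYP-D3(BJ)/def2-TZVP, 29.4 kcal/mol at M06-2X/6-31G(d) and 29.0 kcal/mol at M06-2X/def2-TZVP.

Then the end points of the step: the alkene and its partner on one side, the amine oxide on the other. The step as drawn comes out with a 5.5 kcal/mol reaction energy between the separate, relaxed molecules of the two sides, in electronic energy at B3LYP-D3(BJ)/def2-SVP in the gas phase. In the order used for the barriers, the calculation then has a -0.9 kcal/mol reaction energy between the separate, relaxed molecules of the two sides, in electronic energy at B3LYP/6-31G(d)//B3LYP-D3(BJ)/def2-SVP in the gas phase. After that stands an 8.5 kcal/mol reaction energy between the separate, relaxed molecules of the two sides, in electronic energy at B3LYP-D3(BJ)/6-31G(d)//B3LYP-D3(BJ)/def2-SVP in the gas phase. The third entry is a 1.9 kcal/mol reaction energy between the separate, relaxed molecules of the two sides, in electronic energy at B3LYP-D3(BJ)/def2-TZVP//B3LYP-D3(BJ)/def2-SVP in the gas phase. For the other functional, the first entry is a 10.5 kcal/mol reaction energy between the separate, relaxed molecules of the two sides, in electronic energy at M06-2X/6-31G(d)//B3LYP-D3(BJ)/def2-SVP in the gas phase. The final entry is a 5.9 kcal/mol reaction energy between the separate, relaxed molecules of the two sides, in electronic energy at M06-2X/def2-TZVP//B3LYP-D3(BJ)/def2-SVP in the gas phase.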